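`CC[S+:7]([CH2:4][CH3:5])[CH-:6]c1cccc(C#N)c1`

A: Start at the sulfur. S7 carries a formal positive charge and three carbons: an ethyl group, the methylene C4 of a second ethyl group, and C6.

B: And C6 itself?

A: C6 carries the formal negative charge, one hydrogen and a benzene ring with a cyano group meta to it. C5 is the methyl end of the ethyl group on C4, and H5 is one of the three hydrogens on C5.

B: Write the step out.

A: The step runs `CC[S+:7]([CH2:4][CH3:5])[CH-:6]c1cccc(C#N)c1>>[CH2:5]=[CH2:4].CC[S:7][CH2:6]c1cccc(C#N)c1`

B: What do we call it?

A: The step drawn here, read from left to right, is an alpha',beta elimination of a free sulfonium ylide over five centres, the ylide carbon taking the beta hydrogen, giving an alkene and a sulfide.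

B: Which bonds does that touch?

A: H5 leaves C5 and arrives on C6: H5-C6 forms and H5-C5 breaks. C4-S7 breaks as well. S7 then belongs to the sulfide `CC[S:7][CH2:6]c1cccc(C#N)c1`, in which C6 is a methylene between S7 and the ring. C5-C4 rises to a double bond in the alkene `C=C`.

B: C6 and C5 are bonded to each other nowhere in the reactant. Going round from C6, the chain runs through S7, C4 and C5 to H5, and H5 links back to C6.

A: Yes. The ring and the cyano group are drawn alike on both sides of the arrow, and the same goes for the ethyl group that stays on S7.

B: That leaves the path itself open. What are the numbers on it?

A: What follows is electronic energy at B3LYP-D3(BJ)/def2-SVP in the gas phase, with each barrier counted from the minimum at the reactant end of the path, wherever nothing else is named. The bond orders are of Wiberg's kind, in the IAO basis and the charges are IAO charges.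

B: Where do H5, C4 and S7 stand in the stretch where these bonds change?

A: At 24% of the stretch of the path in which the bonds change, the electronic energy at B3LYP-D3(BJ)/def2-SVP in the gas phase is 6.3 kcal/mol above the minimum at the reactant end of the path, with H5-C6 at 2.18 Å (bond order 0.05), H5-C5 at 1.11 Å (0.90), C4-S7 at 2.07 Å (0.66).

B: Where does the transition state lie?

A: The transition state is reached at 58% of the stretch of the path in which the bonds change. For H5 and for C4-S7, at 58% of the stretch of the path in which the bonds change, the electronic energy at B3LYP-D3(BJ)/def2-SVP in the gas phase is 14.0 kcal/mol above the minimum at the reactant end of the path, with H5-C6 at 1.61 Å (bond order 0.30), H5-C5 at 1.25 Å (0.63), C4-S7 at 2.46 Å (0.37). The point at 58% of that stretch is not the path's end: its energy stands 35.0 kcal/mol above the minimum at the product end of the path. For the step as a whole, the calculation gives a -21.0 kcal/mol reaction energy between the minima at the two ends of the path, in electronic energy at B3LYP-D3(BJ)/def2-SVP in the gas phase.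

B: How high is the barrier of this step?

A: The computed climb comes to a barrier of 14.0 kcal/mol above the minimum at the reactant end of the path, in electronic energy at B3LYP-D3(BJ)/def2-SVP in the gas phase. Beside it stands a barrier of 23.5 kcal/mol above the minimum at the reactant end of the path, in electronic energy at ωB97M-V/def2-TZVP//B3LYP-D3(BJ)/def2-SVP in the gas phase.

B: How far have the three bonds come at the transition state?

A: Early or late is judged here by the bond orders: on average the three forming and breaking bonds have come 41% of their way at the transition state (early under 40%, late over 60%), which makes it central; the place on the way, in per cent of the stretch, is a second measure.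

B: And the two bonds to H5: do H5-C5 and H5-C6 change together, or one after the other?

A: Along the path H5-C5 and H5-C6 change together.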